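Start with what you can read off the drawing. Here is the amino member: `[H]/N=[C:7](/N)[C:5](=C)[C:3](N)=[O:8]>>[H]/N=[C:7](/N)[O:8][C:3](N)=[C:5]=C`. And here is the hydrogen member: `[H]/N=[C:7](/N)[C:5](=C)[CH:3]=[O:8]>>[H]/N=[C:7](/N)[O:8][CH:3]=[C:5]=C`. In both, C7 carries an imino nitrogen and an amino nitrogen and is bonded to C5. C5 bears a terminal methylene group and is also bonded to C3, the carbonyl carbon, whose oxygen is O8. What has to happen? C7-C5 breaks and C7-O8 forms, while C3-O8 drops to a single bond and C3-C5 rises to a double bond. The reacting atoms form a ring of four atoms at the transition state.

Where does the one change sit? It sits on C3, which stands next to both O8 and C5 and itself neither gains nor loses a bonding partner. One member has an amino group there, the other a hydrogen.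

What would you make of that before any number? The forecaster reasoned that the nitrogen lone pair on C3 would push electron density onto O8. It thought that this extra density would ease the bond from O8 to C7. The forecaster argued that the aldehyde oxygen would be the poorer nucleophile. It also expected some loss of amide conjugation to temper the effect, and it expected the amino member to have the lower barrier by a moderate margin.

A word on conventions: unless something else is named, an energy here is an electronic energy at ωB97M-V/def2-TZVP on geometries from B3LYP-D3(BJ)/def2-SVP in the gas phase, and a barrier is counted from the minimum at the reactant end of the path. On the order of the two members, the blind forecast that the amino member would have the lower barrier holds: the barrier in electronic energy above the minimum at the reactant end of the path at ωB97M-V/def2-TZVP//B3LYP-D3(BJ)/def2-SVP in the gas phase for the amino member, 80.8 kcal/mol, is lower than that for the hydrogen member, 84.6 kcal/mol. Now the size of the difference: the blind forecast of 4.0 kcal/mol for the gap by which the amino member would lie below the other, both barriers taken in electronic energy above the minimum at the reactant end of the path at ωB97M-V/def2-TZVP//B3LYP-D3(BJ)/def2-SVP in the gas phase, came out 0.2 kcal/mol too large, which counts as a hit. Going from one member to the other, the calculation finds that the barrier in electronic energy above the minimum at the reactant end of the path at ωB97M-V/def2-TZVP//B3LYP-D3(BJ)/def2-SVP in the gas phase of the amino member lies 3.8 kcal/mol below that of the hydrogen member.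

Now look at each transition state, one bond at a time, and keep in mind that the bond orders are of Wiberg's kind, in the IAO basis, at B3LYP-D3(BJ)/def2-SVP. The group on C3 is a neighbour of O8. The bond to ask about next is C7-O8. Here the share of its change in bond order that C7-O8 has made at the transition state of the amino member, 48%, is larger than that at the transition state of the hydrogen member, 35%. What about the bond that C7 gives up? For that one, the share of its change in bond order that C7-C5 has made at the transition state of the hydrogen member, 74%, and that at the transition state of the amino member, 74%, are about the same. Within each member, at the transition state of the amino member, C7-C5 is further along than C7-O8, and at the transition state of the hydrogen member, C7-C5 is further along than C7-O8. How evenly do the two bonds change? In the computed structures the synchronicity at the transition state of the hydrogen member, 0.65, is smaller than that at the transition state of the amino member, 0.78. As for the average, the mean share of their change in bond order that the two forming and breaking bonds have made at the transition state of the amino member, 61%, is larger than that at the transition state of the hydrogen member, 55%. On position along the path, the transition state of the amino member is late, whereas the transition state of the hydrogen member is central. Where does the step end? At the product minima, the reaction energy in electronic energy between the minima at the two ends of the path at ωB97M-V/def2-TZVP//B3LYP-D3(BJ)/def2-SVP in the gas phase for the hydrogen member, 28.4 kcal/mol, is lower than that for the amino member, 42.8 kcal/mol.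

Which feature of the transition state goes along with the barrier in this pair?

In this pair the lower barrier in electronic energy above the minimum at the reactant end of the path at ωB97M-V/def2-TZVP//B3LYP-D3(BJ)/def2-SVP in the gas phase goes with the larger share of its change in bond order that C7-O8 has made at the transition state.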